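`C[S@@:4](=[O:2])[CH:3]1CCC(C(F)(F)F)(C(F)(F)F)C[CH2:7]1`

On C3 of the reactant sits a sulfinyl group: S4 carries a methyl group and O2, and its third bond runs to C3, a ring carbon with one hydrogen. Next to C3 stands the ring methylene C7, and H7 is one of the two hydrogens on C7. The step as drawn is `C[S@@:4](=[O:2])[CH:3]1CCC(C(F)(F)F)(C(F)(F)F)C[CH2:7]1>>C[S:4][OH:2].FC(F)(F)C1(C(F)(F)F)CC[CH:3]=[CH:7]C1`. As drawn, from left to right, this step is a sulfoxide syn elimination. The reactant is a sulfoxide built on a cyclohexane. Its ring has six members, and one of these ring carbons bears two trifluoromethyl groups. That carbon is separated from C7 by one methylene group and from C3 by two methylene groups. S4 is the one centre whose configuration the drawing specifies. The product side holds two separate molecules. One is methanesulfenic acid, in which S4 is bonded to the methyl group and to O2, and O2 is bonded to the former H7. The other is a cyclohexene whose double bond joins C3 and C7, each of which now carries one hydrogen. H7 passes from C7 to O2: H7-O2 is the new bond, and H7-C7 is lost. C3-S4 breaks, which separates the sulfur fragment from the ring. C7-C3 rises to a double bond. The sulfur-oxygen link, drawn double in the sulfoxide, is drawn single in the acid, and S4 there has two substituents with no configuration specified.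

A reaction energy is the difference between the separate, relaxed molecules of the two sides; all energies are electronic energies in the gas phase; the two levels differ in how the energy is computed, not in the structures: the geometries are those of B3LYP-D3(BJ)/def2-SVP. This step's reaction energy reads 3.5 kcal/mol at B3LYP/def2-SVP and 11.8 kcal/mol at B3LYP-D3(BJ)/def2-SVP; that is a shift of +8.3 kcal/mol. Over 121 counted steps of this class, the median shift is +8.4 kcal/mol and eight of ten fall between +6.2 kcal/mol and +11.4 kcal/mol; among those counted, this step lies inside that span. Given a further step of the class, the class's rule gives that step's reaction energy at B3LYP-D3(BJ)/def2-SVP as the one at B3LYP/def2-SVP plus 8.4 kcal/mol, allowing 3.0 kcal/mol, as far as that span reaches from the median; such a margin covers the move from one level to the other and says nothing of the error left at the second. Worked on this step, 3.5 kcal/mol plus 8.4 kcal/mol makes 11.9 kcal/mol; the calculation at B3LYP-D3(BJ)/def2-SVP has 11.8 kcal/mol, 0.1 kcal/mol away, inside the margin; the rule aside, 8.3 kcal/mol separates the value at B3LYP/def2-SVP from the value at B3LYP-D3(BJ)/def2-SVP.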